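The step, as drawn, is this: `[Rh+2:6]<-1<-2<-3<-4(<-[cH-]5[cH]1[cH]4[cH]2[cH]53)([O:4]C(C)=[O:5])<-[n:3]1c(-c2oc(-c3sccc3)c[cH:1]2)ccc(c1)C#N>>[Rh+2:6]<-1<-2<-3<-45(<-[n:3]6cc(ccc6-c6[c:1]5cc(-c5sccc5)o6)C#N)(<-[O:4]=C(C)[OH:5])<-[cH]5[cH]1[cH-]4[cH]3[cH]52`. OrbMol v2 (a neural network potential) produced both energies and geometries. Take the drawing from its far end, the thiophene, which is joined through the carbon beside its sulfur to a furan. The furan carbon on the opposite side of the ring oxygen carries a pyridine. A nitrile stands on the pyridine carbon across the ring from the furan link, and the pyridine nitrogen, N3, leads on to the metal, Rh6. Beside the furan carbon bearing the pyridine lies C1, which carries H1 and faces the metal from the same side of the molecule as N3. Arrows mark atoms through which ligands lend electrons to the metal, and neighbouring carbons with arrows are held side-on as one unit. The ligands on Rh6 at the start include cyclopentadienyl and acetate. The complex is a cation with one charge, computed without a counterion.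

The atoms that move are few. By the drawing, Rh6-C1 and H1-O5 form, and C1-H1 breaks. What happens here is a carbon-hydrogen cleavage at rhodium in which a bound carboxylate takes the hydrogen. The end drawing holds pyridine and furan on Rh6 through N3 and C1 in a chelate ring, with the new acid attached through O4.

Two matters stay open in the drawing. Does C1 already meet the metal at the start? At the start C1 touches Rh6, a contact that is not drawn. Does the barrier include any opening of the acetate, which the drawing holds through O4 alone? Opening the carboxylate chelate comes before this step and is not in the barrier.

The shape follows along the path. Rh6-C1 runs from 2.49 Å in the reactant form to 2.18 Å at the saddle point and to 2.02 Å in the product form. C1-H1 passes from 1.08 Å in the reactant form to 1.29 Å at the saddle point. H1-O5 moves from 1.36 Å at the saddle point to 0.98 Å in the product form. The angle C1-H1-O5 measures 169° at the transition state. The angle O4-Rh6-C1 is 99° in the transition state. The atoms that stay on the metal read as follows. Rh6-O4 comes to 2.06 Å at the saddle, against 2.03 Å in the reactant form and 2.13 Å in the product form. Rh6-N3 is 2.11 Å in the reactant form, 2.11 Å in the transition state and 2.12 Å in the product form.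

The energies come last. OrbMol v2 aims to copy ωB97M-V/def2-TZVPD; a small network taught at this level on similar steps corrected its electronic energies. The electronic energies hold no zero-point energy, while a hydrogen moves in this step. Energies are gas-phase electronic energy, measured from the starting form. The path to the transition state carries a barrier of 8.6 kcal/mol. The barrier rests on one starting conformer. The end lies 11.8 kcal/mol below the start.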